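Take the drawn structures: `[C:1]([C@H]1Cc2c(C(N)=N1)scc2)#[CH:9].c1cc(OC)ccc1[N:8]=[N+:2]=[N-:4]>>c12sccc2C[C@H]([c:1]2[n:8](-c3ccc(OC)cc3)[n:2][n:4][cH:9]2)N=C1N`. In the substrate, the alkyne carbon C1 carries the ring carbon, and C9 is the terminal carbon with its hydrogen. In the anisyl azide, N8 bears the aryl ring, N2 is the central nitrogen and N4 is the terminal nitrogen. C9-N4 and C1-N8 are the new bonds. In the product, C1 keeps the ring substituent and N8 keeps the aryl group, and both atoms stand in the new triazole ring.

This is a cycloaddition of an azide to a terminal alkyne that gives the 1,5-triazole.

How high should the barrier be, judged from these structures? The forecaster had the drawings, the changing bonds, the method and the questions, but no number. The forecaster reasoned that the cost of bending the azide and the alkyne would make up the bulk of the barrier. It argued that the alkyne would get no direct conjugation from its saturated ring carbon. The forecaster thought that the imine-type nitrogen on that ring would make the alkyne slightly electron-poor through induction. It expected the methoxy group to make the azide a little more electron-rich, and that should help the reaction. The forecaster assumed that weak attractions between the two partners would stabilise the reactants and add to the count. A small penalty should come from the orientation, with the ring substituent on C1 close to the aryl group on N8.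

How long should the two new bonds be at the transition state? The forecaster expected C1-N8 to be the shorter of the two and C9-N4 the longer. It reasoned that contact between the substituents on C1 and N8 would stretch the shorter bond and bring the two lengths closer.

What height does the calculation assign to the barrier? Behind both geometries and energies stands the neural network potential OrbMol v2. The potential approximates ωB97M-V with def2-TZVPD. Energies and geometries both include a correction from a small network trained on like steps at the potential's target DFT level. In what follows, numbers mean gas-phase electronic energy, counted from the complex of the two partners. The calculation returns a 23.4 kcal/mol barrier. The blind forecast of 22.0 kcal/mol for the barrier lies 1.4 kcal/mol under the calculated value. For the step as a whole, the energy balance is a -69.0 kcal/mol reaction energy between the path's two minima. The barrier starts from a single arrangement and conformer of the partners, and a lower one may exist.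

How far have the bonds changed at the transition state? GFN2-xTB gave the Wiberg bond orders and the charges. The saddle point shows C9-N4 with a bond order of 0.28 at the transition state and C1-N8 with a bond order of 0.22. For the alkyne and the azide, the same structure has C9-C1 with a bond order of 2.59, N8-N2 with a bond order of 1.46 and N2-N4 with a bond order of 2.06.

Which way does charge go between the two molecules? The substrate has given up electron density at the transition state, and the anisyl azide has taken up electron density at the saddle point.

How long are the new bonds? The optimised product has a C9-N4 separation of 1.36 Å at the product end and a C1-N8 distance of 1.36 Å at the path's end. The saddle point has C9-N4 of length 2.12 Å. The guess of 2.17 Å for C9-N4 is 0.05 Å longer than the calculated value. The other new bond comes out as a C1-N8 distance of 2.17 Å at the saddle point. The guess of 2.08 Å for C1-N8 is 0.09 Å shorter than the calculated value.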